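Look first at the drawing, class: `COC(=O)[c:9]1o[cH:4][cH:8][cH:5]1.c1coc([CH:6]=[O:2])n1>>COC(=O)[C@:9]12O[C@H:4]([CH:8]=[CH:5]1)[C@@H:6](c1ncco1)[O:2]2`. C9 is a furan carbon, bonded to the ring oxygen, and it carries the ester group. C4 is the other carbon bonded to that ring oxygen, and it carries hydrogen. C6 is the aldehyde carbon on the oxazole ring, and O2 is its oxygen. Which bonds change? Two bonds form: C4-C6 and C9-O2. C6-O2 drops to a single bond, C4-C8 and C5-C9 each drop to a single bond, and C8-C5 rises to a double bond. The step drawn here, read from left to right, is a hetero-Diels-Alder reaction of a diene with a heterodienophile. The path you are following is the exo one, with the reacting atoms in a ring of six at the transition state.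

What did a forecaster expect from the structures alone? The forecaster reasoned that the furan would give up its ring stabilisation on the way to the adduct. It reasoned that the ester on C9 would pull density from the diene, and that neither electronic demand would be well matched. The forecaster argued that a quaternary centre forming at C9 would add to the cost. The forecaster reasoned that the adduct would trade the carbonyl double bond and the furan's stabilisation for two new single bonds. It expected the adduct to lie below the separated molecules.

How high is the climb? For this step, what follows is electronic energy at ωB97M-V/def2-TZVP on geometries from B3LYP-D3(BJ)/def2-SVP in the gas phase, with each barrier counted from the separated molecules, wherever nothing else is named. The calculation finds a barrier of 24.7 kcal/mol above the separated molecules, in electronic energy at ωB97M-V/def2-TZVP//B3LYP-D3(BJ)/def2-SVP in the gas phase. The blind forecast of 30.0 kcal/mol for the barrier in electronic energy above the separated molecules at ωB97M-V/def2-TZVP//B3LYP-D3(BJ)/def2-SVP in the gas phase proved 5.3 kcal/mol too high.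

What happens when you leave the bare electronic energy? The first stop is a barrier of 25.8 kcal/mol above the separated molecules, in electronic energy with zero-point energy at ωB97M-V/def2-TZVP//B3LYP-D3(BJ)/def2-SVP in the gas phase. Next comes a barrier of 25.2 kcal/mol above the separated molecules, in enthalpy at ωB97M-V/def2-TZVP//B3LYP-D3(BJ)/def2-SVP in the gas phase. The free energy enters with a barrier of 38.9 kcal/mol above the separated molecules, in free energy (harmonic, 1 atm) at ωB97M-V/def2-TZVP//B3LYP-D3(BJ)/def2-SVP in the gas phase. Grimme's treatment of the low modes gives a barrier of 40.0 kcal/mol above the separated molecules, in free energy (low modes after Grimme, 1 atm) at ωB97M-V/def2-TZVP//B3LYP-D3(BJ)/def2-SVP in the gas phase. The standard state of a dissolved species is the reference concentration, molar here, to which its free energy is referred. Switch to that state and you find a barrier of 37.0 kcal/mol above the separated molecules, in free energy (harmonic, 1 M) at ωB97M-V/def2-TZVP//B3LYP-D3(BJ)/def2-SVP in the gas phase. With Grimme's low modes again, the value is a barrier of 38.1 kcal/mol above the separated molecules, in free energy (low modes after Grimme, 1 M) at ωB97M-V/def2-TZVP//B3LYP-D3(BJ)/def2-SVP in the gas phase.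

Where do you count from? Until now the zero was the separated molecules. The two partners also form a complex, and from there you get a barrier of 30.4 kcal/mol above the complex of the two partners, in electronic energy at ωB97M-V/def2-TZVP//B3LYP-D3(BJ)/def2-SVP in the gas phase. That same zero, with Grimme's low modes, gives a barrier of 32.8 kcal/mol above the complex of the two partners, in free energy (low modes after Grimme, 1 M) at ωB97M-V/def2-TZVP//B3LYP-D3(BJ)/def2-SVP in the gas phase. Counted from the complex of the two partners the barrier in electronic energy at B3LYP-D3(BJ)/def2-SVP in the gas phase is 8.0 kcal/mol higher than counted from the separated molecules. The depth of the complex is no sharp number here: in a double-zeta basis close partners borrow each other's basis functions, and that lowers both the complex and the transition state by a few kcal/mol against the separated molecules.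

And where does the step lead? The step carries a 6.2 kcal/mol reaction energy between the separate, relaxed molecules of the two sides, in electronic energy at ωB97M-V/def2-TZVP//B3LYP-D3(BJ)/def2-SVP in the gas phase. The blind forecast of -4.0 kcal/mol for the reaction energy in electronic energy between the separate, relaxed molecules of the two sides at ωB97M-V/def2-TZVP//B3LYP-D3(BJ)/def2-SVP in the gas phase proved 10.2 kcal/mol too low. The path has an 11.8 kcal/mol reaction energy between the minima at the two ends of the path, in electronic energy at ωB97M-V/def2-TZVP//B3LYP-D3(BJ)/def2-SVP in the gas phase. The step also shows a 21.7 kcal/mol reaction energy between the minima at the two ends of the path, in electronic energy at B3LYP-D3(BJ)/def2-SVP in the gas phase.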